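The problem as it is set concerns the addition `C[C:3](=O)[NH2:5].N/[CH:8]=[CH:4]\N>>C[C:3](=O)[CH:8](N)[CH:4](N)[NH2:5]`, in which the amide `CC(N)=O` and the alkene `N/C=C\N` give the single product `CC(=O)C(N)C(N)N`. How high is the barrier, and where between the two sides does the transition state stand? For the convention of the answer, the level is B3LYP-D3/TZVP in the gas phase and the energies are given in electronic energy, unless something else is named; a barrier is counted from the separate reactants, each as the data set optimised it on its own. The energies are the RGD1 data set's own, at B3LYP-D3/TZVP; the set assigned the saddle point to this reaction with a trained classifier and reports no path followed from it at a DFT level; bond orders and charges are ours, at B3LYP-D3(BJ)/def2-SVP on the data set's geometries.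

The solution begins with the drawn structures. In the reactants C3 is the carbonyl carbon of the amide and bears the amino nitrogen N5; C8 and C4 are the two alkene carbons, each carrying an amino group of its own. In the product C3 is bonded to C8 and N5 sits on C4. So C3-C8 forms, N5-C4 forms, and C3-N5 breaks. The double bond C4-C8 drops to a single bond. The four reacting atoms, C3, N5, C4 and C8, make up a ring of four atoms at the transition state.

The question of the barrier's height comes next. The forecaster reasoned that a four-centre arrangement would allow poor overlap between the breaking amide bond and the alkene. It reasoned further that the amide bond would be strengthened by its link with the carbonyl group, which would have to be given up. The forecaster thought that an amino group on the alkene would stabilise developing positive charge, and it expected this to ease the cost only in part. For this case the calculation gives a barrier of 45.5 kcal/mol in electronic energy at B3LYP-D3/TZVP in the gas phase (above the separate reactants, each as the data set optimised it on its own). On that figure, the blind forecast of 48.0 kcal/mol for the barrier in electronic energy at B3LYP-D3/TZVP in the gas phase (above the separate reactants, each as the data set optimised it on its own) came out 2.5 kcal/mol too high. The balance between the two sides comes out as a reaction energy of -0.5 kcal/mol in electronic energy at B3LYP-D3/TZVP in the gas phase (between the molecules of the two sides, each as the data set optimised it on its own). For the back reaction the calculation gives a reverse barrier of 46.0 kcal/mol in electronic energy at B3LYP-D3/TZVP in the gas phase (above the product as the data set optimised it on its own).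

The geometry of the saddle point is the next matter. The forecaster held that the amino groups should make the alkene nucleophilic at carbon and that the carbonyl carbon should be the electrophile. It expected the carbon-carbon contact to be the dominant event of the saddle point, yet it guessed that this bond would still be long there. The forecaster thought that the amide bond would be stretched only moderately. The calculated saddle point shows lengths of 1.66 Å for C3-C8 and 2.09 Å for N5-C4 and 1.60 Å for C3-N5 at the transition state. On the forming carbon-carbon bond, the forecast of 2.05 Å for C3-C8 came out 0.39 Å too long. On the breaking amide bond, the forecast of 1.75 Å for C3-N5 came out 0.15 Å too long, which counts as a hit.

How far has each bond come? As to the meaning of the quantities used for this, the charges are IAO charges and the bond orders are of Wiberg's kind, in the IAO basis, at B3LYP-D3(BJ)/def2-SVP on the data set's geometries. The calculation gives a bond order of 0.77 for C3-C8 at the transition state, a bond order of 0.37 for N5-C4 and a bond order of 0.76 for C3-N5. The former double bond shows a bond order of 1.04 for C4-C8. In shares of the change between reactant and product, C3-C8 stands at 80% of its change in bond order, and N5-C4 stands at 36% of its change in bond order. For the amide bond, C3-N5 stands at 38% of its change in bond order. Comparing the two new bonds, at the transition state, N5-C4 is less advanced than C3-C8. Over the whole set, the three forming and breaking bonds have made 51% of their change in bond order on average at the transition state, and the transition state is central.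

In short: a barrier of 45.5 kcal/mol in electronic energy at B3LYP-D3/TZVP in the gas phase (above the separate reactants, each as the data set optimised it on its own); a central transition state.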